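Let us begin with the frontier orbitals of the two molecules on the board, and with the drawing that goes beside them: `N#CC[C:7]#[N+:4][S-:5].C[C:1](c1c(F)c(F)c(F)c(F)c1F)=[O:3]>>C[C@:1]1(c2c(F)c(F)c(F)c(F)c2F)[C:7](CC#N)=[N:4][S:5][O:3]1`. Here partner A is `N#CC[C:7]#[N+:4][S-:5]`, which bears N4, S5 and C7, and partner B is `C[C:1](=[O:3])c1c(F)c(F)c(F)c(F)c1F`, which bears C1 and O3. For partner A we write down the HOMO of partner A at -6.3 eV at B3LYP-D3(BJ)/def2-SVP and the LUMO of partner A at -1.1 eV at B3LYP-D3(BJ)/def2-SVP. Beside these we put the HOMO of partner B at -7.5 eV at B3LYP-D3(BJ)/def2-SVP and the LUMO of partner B at -2.2 eV at B3LYP-D3(BJ)/def2-SVP. Which occupied orbital and which empty orbital make the closer pair across the two molecules? Crossing the levels over, we find that the gap from the HOMO of partner B to the LUMO of partner A at B3LYP-D3(BJ)/def2-SVP, 6.3 eV, is larger than the gap from the HOMO of partner A to the LUMO of partner B at B3LYP-D3(BJ)/def2-SVP, 4.1 eV. That leaves a question for later: which partner actually gives electrons once the two meet?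

Now the drawing itself. The step drawn here, read from left to right, is a 1,3-dipolar cycloaddition of a nitrile sulfide to a carbonyl group. This way round is one of two ways in which these two partners could add; calculation alone does not settle which way such partners take in an experiment.

Let us read the atoms. C7 is joined to N4, which is joined to S5, and C7 carries a methylene group bearing a cyano group. C1 is the carbonyl carbon, double-bonded to O3, and it carries a methyl group and a pentafluorophenyl ring. Two bonds form, C7-C1 and S5-O3. C1-O3 drops to a single bond, and C7-N4 is drawn triple on the left and double on the right. The product holds a five-membered ring.

How long are the new bonds at the transition state, and how far does each still have to go? The optimised structure has C7-C1 at 2.00 Å and S5-O3 at 2.37 Å at the transition state. Beside them we mark C7-C1 at 1.55 Å at the product end of the path and S5-O3 at 1.72 Å. To speak of progress we need a measure: the bond orders are of Wiberg's kind, in the IAO basis and the charges are IAO charges, at B3LYP-D3(BJ)/def2-SVP. In these terms the saddle point has a bond order of 0.43 for C7-C1 at the transition state and a bond order of 0.31 for S5-O3. Along the whole path, C7-C1 has made 46% of its change in bond order, and S5-O3 has made 36% of its change in bond order. The two forming bonds have made 41% of their change in bond order on average. What of the two bonds already present in the drawing? There the structure shows a bond order of 2.01 for C7-N4 and a bond order of 1.47 for C1-O3. Where does that put the saddle point between the two ends? The transition state is central, and the path runs in one stage.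

Back to our question about the electrons: partner A has given up 0.23 e of charge at the transition state, and partner B has taken up 0.23 e of charge at the transition state.

Before any height goes on the board, one convention: the level is ωB97M-V/def2-TZVP//B3LYP-D3(BJ)/def2-SVP in the gas phase, the energies are given in free energy (harmonic, 1 atm) and a barrier is counted from the complex of the two partners, unless something else is named. What does it cost, in electronic energy, to bend each partner into its transition-state shape? In the calculation, the electronic distortion energy of partner A at B3LYP-D3(BJ)/def2-SVP in the gas phase, 22.8 kcal/mol, is larger than that of partner B, 13.6 kcal/mol. Next to that we write an electronic interaction energy of -25.4 kcal/mol between the two distorted partners at the transition state at B3LYP-D3(BJ)/def2-SVP in the gas phase.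

How high is the climb from the complex? The calculation gives a 26.6 kcal/mol barrier above the complex of the two partners, in free energy (harmonic, 1 atm) at ωB97M-V/def2-TZVP//B3LYP-D3(BJ)/def2-SVP in the gas phase. And where does the step end? We close the board with a reaction energy that comes to -15.4 kcal/mol between the minima at the two ends of the path, in free energy (harmonic, 1 atm) at ωB97M-V/def2-TZVP//B3LYP-D3(BJ)/def2-SVP in the gas phase.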